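Take the drawing as it stands, and read the groups off it yourself: `CO[C:8]1=[CH:5][C@H:11]2[CH:2]=[C:3](C(F)(F)F)[C@@H:6]1[C:4](=O)[O:7]2>>O=[C:4]=[O:7].CO[c:8]1[cH:6][c:3](C(F)(F)F)[cH:2][cH:11][cH:5]1`.

The step drawn here, read from left to right, is a retro-Diels-Alder loss of carbon dioxide from the bicyclic adduct of a 2-pyrone and an alkyne.

What sits at the reacting atoms? You find a methoxy group on C8 and a trifluoromethyl group on C3, and C6, which carries one hydrogen, lies between those two carbons. C11, the other reacting carbon, also carries one hydrogen. What is the molecule on the left? It is bicyclic: a six-membered carbon ring with two double bonds, C8-C5 and C3-C2, spanned by a two-atom bridge of the carbonyl carbon C4 and the oxygen O7, with C4 bonded to C6 and O7 bonded to C11.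

Which bonds are gone on the right? C6-C4 breaks and C11-O7 breaks. The two bridge atoms leave as one molecule, carbon dioxide, in which O7-C4 rises to a double bond beside the carbonyl bond that C4 already had. Does a new bond join two atoms that were apart on the left? No such bond appears in this drawing. The second product is a benzene ring made from those same six ring carbons. C6-C3, C6-C8, C2-C11 and C11-C5, single as drawn on the left, gain double-bond character, and C3-C2 and C8-C5, double on the left, become bonds of that benzene ring.

A reaction energy here is the product side's energy less the reactant side's, taken between the separate, relaxed molecules of the two sides; geometries, harmonic frequencies and energies are all computed at B3LYP-D3(BJ)/def2-SVP in the gas phase; throughout this class one molecule becomes two. This step has an electronic reaction energy of -46.3 kcal/mol; with zero-point energy it stands at -48.6 kcal/mol: a correction of -2.3 kcal/mol. The correction is a change in zero-point energy, the energy that every vibration keeps even at absolute zero: one molecule ends as two, so some vibrations have turned into free motion, and the product side holds less zero-point energy. Over 8,144 computed steps of every class in which one molecule becomes two (up to 24 non-hydrogen atoms), -3.8 kcal/mol is the median correction, and from -5.0 kcal/mol to -2.4 kcal/mol lie four in five; without a class to go by, the estimate is the electronic reaction energy less 3.8 kcal/mol, give or take 1.4 kcal/mol. For the 367 steps counted in this class alone the correction has a median of -2.1 kcal/mol and spans -2.4 kcal/mol to -1.6 kcal/mol in four cases of five; this step's own correction lies inside that range. For a further step of the class: take 2.1 kcal/mol off its electronic reaction energy to obtain the one with zero-point energy; margin 0.5 kcal/mol, that range's farthest reach from its median; the two margins come from how far the corrections scatter; the error of the level itself is in neither. On this step the coarser rule gives -50.1 kcal/mol against -48.6 kcal/mol computed: 1.5 kcal/mol apart, outside the coarser rule's margin of 1.4 kcal/mol. By the class's rule the estimate is -46.3 kcal/mol less 2.1 kcal/mol, or -48.4 kcal/mol: a gap of 0.2 kcal/mol to the computed -48.6 kcal/mol, inside that rule's margin of 0.5 kcal/mol; on this step the class's rule is the closer of the two.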